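`N#C[C:2]#[N+:1][O-:7].FC(F)(F)/[N:4]=[CH:9]/c1ccccc1`

Bonds to make: C2-N4 and O7-C9, both read straight off `N#C[C:2]#[N+:1][O-:7].FC(F)(F)/[N:4]=[CH:9]/c1ccccc1>>N#C[C:2]1=[N:1][O:7][C@@H:9](c2ccccc2)[N:4]1C(F)(F)F`. Nothing is drawn as breaking outright. C2-N1 is drawn triple on the left and double on the right, and N4-C9 drops to a single bond. C2 carries the cyano group, N4 the trifluoromethyl group, and C9 the phenyl ring and one hydrogen. N1 and O7 carry formal charges of plus and minus on the left, and both are neutral on the right. In the drawn product C2, N1, O7, C9 and N4 make up a five-membered ring.

The step drawn here, read from left to right, is a 1,3-dipolar cycloaddition of a nitrile oxide to an imine.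

At the saddle point the reacting atoms form a ring of five atoms. That saddle point and the minima on both sides were optimised at B3LYP-D3(BJ)/def2-SVP, and every other level is a single point on those same geometries. Questions for later me: how high is the barrier at each level, how much energy separates the two sides at each level, and how far does each barrier sit from the one at the geometry's own level?

For the energies, here the level is B3LYP-D3(BJ)/def2-SVP in the gas phase, energies are told in electronic energy and a barrier is measured from the separated molecules, save where something else is named. Starting from the level of the geometry, the step has a 9.9 kcal/mol barrier at B3LYP-D3(BJ)/def2-SVP in the gas phase, in electronic energy, above the separated molecules. Swapping only the basis set, the same structures give a 7.8 kcal/mol barrier at B3LYP-D3(BJ)/6-31G(d)//B3LYP-D3(BJ)/def2-SVP in the gas phase, in electronic energy, above the separated molecules. A second functional on that swapped basis set gives a 12.2 kcal/mol barrier at M06-2X/6-31G(d)//B3LYP-D3(BJ)/def2-SVP in the gas phase, in electronic energy, above the separated molecules. That second functional on its other basis set gives a 16.5 kcal/mol barrier at M06-2X/def2-TZVP//B3LYP-D3(BJ)/def2-SVP in the gas phase, in electronic energy, above the separated molecules. The third functional gives a 10.3 kcal/mol barrier at PBE0-D3(BJ)/def2-SVP//B3LYP-D3(BJ)/def2-SVP in the gas phase, in electronic energy, above the separated molecules.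

Now the two ends of the path, in the same order. The ring product comes out with a reaction energy of -27.2 kcal/mol at B3LYP-D3(BJ)/def2-SVP in the gas phase, in electronic energy, between the separate, relaxed molecules of the two sides. The swap of basis set gives a reaction energy of -30.3 kcal/mol at B3LYP-D3(BJ)/6-31G(d)//B3LYP-D3(BJ)/def2-SVP in the gas phase, in electronic energy, between the separate, relaxed molecules of the two sides. The next single point gives a reaction energy of -39.2 kcal/mol at M06-2X/6-31G(d)//B3LYP-D3(BJ)/def2-SVP in the gas phase, in electronic energy, between the separate, relaxed molecules of the two sides. After it comes a reaction energy of -32.7 kcal/mol at M06-2X/def2-TZVP//B3LYP-D3(BJ)/def2-SVP in the gas phase, in electronic energy, between the separate, relaxed molecules of the two sides. The third functional closes the series with a reaction energy of -33.5 kcal/mol at PBE0-D3(BJ)/def2-SVP//B3LYP-D3(BJ)/def2-SVP in the gas phase, in electronic energy, between the separate, relaxed molecules of the two sides.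

Back to the saddle point, each level set against the geometry's own. Taking the swap of basis set to begin with, from B3LYP-D3(BJ)/def2-SVP to B3LYP-D3(BJ)/6-31G(d)//B3LYP-D3(BJ)/def2-SVP the barrier, counted from the separated molecules, falls by 2.1 kcal/mol; both barriers are in electronic energy in the gas phase. With the second functional on that swapped basis set, from B3LYP-D3(BJ)/def2-SVP to M06-2X/6-31G(d)//B3LYP-D3(BJ)/def2-SVP the barrier, counted from the separated molecules, rises by 2.3 kcal/mol; both barriers are in electronic energy in the gas phase. With that second functional on its other basis set, from B3LYP-D3(BJ)/def2-SVP to M06-2X/def2-TZVP//B3LYP-D3(BJ)/def2-SVP the barrier, counted from the separated molecules, rises by 6.6 kcal/mol; both barriers are in electronic energy in the gas phase. And for the third functional, from B3LYP-D3(BJ)/def2-SVP to PBE0-D3(BJ)/def2-SVP//B3LYP-D3(BJ)/def2-SVP the barrier, counted from the separated molecules, moves by 0.4 kcal/mol: the two values count as about the same; both barriers are in electronic energy in the gas phase.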